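What could our forecaster see? It had the structures, the bonds that change, the level and the medium, and it had none of the numbers of the calculation. Start where it started, with the drawing: `C[CH:2]([OH:8])[C:6](C)(O)[NH:9]O>>C[CH:2]([NH:9]O)[C:6](C)(O)[OH:8]`. Read it with me. C2 carries a methyl group and the hydroxyl oxygen O8. Its neighbour C6 carries a methyl group, a second hydroxyl group and N9, the nitrogen of a hydroxylamino group. On the right-hand side O8 and N9 have traded places: N9 stands on C2, and C6 now has two hydroxyl groups.

What has to happen? C2-O8 breaks and C6-N9 breaks, while C2-N9 forms and C6-O8 forms, and the reacting atoms make a ring of four atoms at the transition state.

What would you make of that with no computer at hand? The forecaster pictured a concerted double migration with O8 and N9 both bridging the bond between C2 and C6. It reasoned that both carbons would have to become roughly five-coordinate at once. The forecaster expected such a four-center exchange to be intrinsically costly. It expected a barrier above those of ordinary polar steps.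

And the look of the transition state? The forecaster judged the exchange to be close to neutral, and it concluded that the transition state should lie centrally along the path. The forecaster reasoned that carbon-nitrogen bonds would run longer than carbon-oxygen bonds and that the nitrogen would bridge as the larger atom. It expected C6-N9 to be stretched a little beyond C6-O8 at the transition state.

Now to the calculation. For the energies ahead, the level is ωB97M-V/def2-TZVP//B3LYP-D3(BJ)/def2-SVP in the gas phase and the energies are given in electronic energy, unless something else is named; a barrier is counted from the minimum at the reactant end of the path. How high is the climb? The calculation gives a 98.7 kcal/mol barrier in electronic energy above the minimum at the reactant end of the path at ωB97M-V/def2-TZVP//B3LYP-D3(BJ)/def2-SVP in the gas phase. The blind forecast of 52.0 kcal/mol for the barrier in electronic energy above the minimum at the reactant end of the path at ωB97M-V/def2-TZVP//B3LYP-D3(BJ)/def2-SVP in the gas phase came out 46.7 kcal/mol too low. The structure at the top has a single imaginary frequency of 816i cm-1. The step closes with a reaction energy in electronic energy between the minima at the two ends of the path at ωB97M-V/def2-TZVP//B3LYP-D3(BJ)/def2-SVP in the gas phase that comes to -3.2 kcal/mol.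

What about the geometry at that top? Take C6-N9 to begin with: the path starts from a C6-N9 distance of 1.46 Å at the reactant end of the path, and the optimised saddle point has a C6-N9 distance of 2.19 Å at the transition state. The forecast of 2.05 Å for C6-N9 came out 0.14 Å too short, which counts as a hit. For C6-O8, the path ends with a C6-O8 distance of 1.41 Å at the product end of the path, and back at the saddle point stands a C6-O8 distance of 2.10 Å at the transition state. The forecast of 1.95 Å for C6-O8 came out 0.15 Å too short, which counts as a hit. Turn to the other carbon. For C2-O8, the path starts from a C2-O8 distance of 1.42 Å at the reactant end of the path, and the saddle point has a C2-O8 distance of 1.98 Å at the transition state. For C2-N9, the path ends with a C2-N9 distance of 1.46 Å at the product end of the path, and the saddle point has a C2-N9 distance of 2.18 Å at the transition state.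

How far has each bond come? By bond order is meant the Wiberg bond order in the IAO basis, by charge the IAO charge, at B3LYP-D3(BJ)/def2-SVP. The bond order of C6-O8 at the transition state, 0.24, is smaller than that of C2-N9, 0.34, and the bond order of C6-N9 at the transition state, 0.23, is smaller than that of C2-O8, 0.35. Measured as progress, C2-N9 has covered 32% of the way to its product bond order at the transition state, and C6-O8 has covered 22% of the way to its product bond order. For the two bonds that break, C2-O8 has covered 65% of the way to its product bond order, and C6-N9 has covered 78% of the way to its product bond order. At C6, C6-N9 is further along than C6-O8 at the transition state, and at C2, C2-O8 is further along than C2-N9 at the transition state.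

And the charges on the two bridging atoms? O8 carries a charge of -0.55 e on O8 at the reactant end of the path and then a charge of -0.73 e on O8 at the transition state. N9 carries a charge of -0.25 e on N9 at the reactant end of the path and then a charge of -0.42 e on N9 at the transition state.

As for the course of the reaction, the path has a single stage. On average the four forming and breaking bonds stand at 49% of their change in bond order at the transition state. The blind forecast that the transition state would be central holds: the saddle point is central.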